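How high is the barrier when this amide turns about its central bond? Here is the drawing to work from: `n1cc[c:4](c2ccccc21)[NH:2][C:7](=[O:1])[CH2:3][C:6]1=CC[C@@H]2C([C@H]1C2)(C)C`

The carbonyl carbon C7 carries O1, the methylene C3 and N2. N2 carries H2 and the quinoline ring, attached through C4, while C3 leads to the alkene carbon C6 of a bridged ring system with its pair of methyl groups. The moving bond is C7-N2, with the carbonyl and methylene at one end and the quinoline ring and H2 at the other. What happens here is a rotation about the bond from carbon to nitrogen of an N-aryl amide. Worth writing down before anything else, as a note on where the figures in these notes come from. Both geometries and energies come from the neural network potential OrbMol v2.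

The forecaster read the start as the ordinary secondary amide arrangement, with C4 on the side of O1 and H2 away from it, which kept the quinoline ring clear of the methylene C3 and its substituent. The ring seemed somewhat twisted by its peri hydrogen, yet still able to keep a weak contact between its ortho hydrogen and O1. With H2 beside O1 and the aryl group facing C3 in the end state, the forecaster foresaw crowding, a stronger twist of the ring, loss of that contact and a poorer alignment of the dipoles, and judged the end uphill, though only by a modest penalty, as the twisted ring could edge past the flexible methylene. The barrier, in this thinking, came from breaking the overlap between the nitrogen lone pair and the carbonyl. The electron-poor quinoline ring, with its para-like ring nitrogen, competed for that lone pair, weakening the partial double bond at the start and stabilising the saddle point, where the freed lone pair could conjugate with the ring, and this placed the barrier below that of a simple alkyl amide. At the saddle point the forecaster pictured N2 pyramidalising and C7-N2 stretching toward a single bond.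

The potential imitates ωB97M-V with def2-TZVPD. Now the calculation, beginning with the atoms that swap places. The side of O1 is held by C4 at the outset and by H2 at the finish. At the outset the dihedral angle O1-C7-N2-H2 is about 175°, at the top 65°, at the finish about 10°, and at the top the dihedral angle O1-C7-N2-C4 comes to -73°; it is about 0° at the outset and about 180° at the finish. At the top C4 and H2 straddle the carbonyl plane and lean toward O1.

Next come the energies, the reason for these notes. Barriers count from the starting minimum, in gas-phase electronic energy. The molecule makes a climb of 17.3 kcal/mol to the saddle point. The barrier is that of one initial conformer. For the barrier the forecast stood at 16.0 kcal/mol, 1.3 kcal/mol too low. The step ends 2.3 kcal/mol above its start, and that leaves 15.0 kcal/mol for the reverse step. The guess for end minus start, 3.5 kcal/mol, ended up 1.2 kcal/mol too high.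

Back to the geometry for the last entries. C7-N2 moves from 1.37 Å at the outset to 1.45 Å at the top and to 1.38 Å at the finish. On the axis at the transition state the forecaster offered 1.43 Å, which is 0.02 Å too short. At the outset the total of the bond angles around N2 is 360°, at the top about 350°, at the finish 359°. C7-O1 is 1.21 Å at the outset, 1.20 Å at the top and 1.21 Å at the finish, and at the outset C7-C3 is 1.52 Å, at the top 1.51 Å, at the finish 1.52 Å. A turn about C3-C7 comes with the motion, and the torsion C6-C3-C7-O1 runs from about 130° at the outset to -111° at the top and to about -80° at the finish. N2-C4 turns as well on the way. Just one of the two ways over the top was computed.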